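`C/[N+:2]([CH2-:4])=[CH:6]/[C:3](C)=[O:7].FC(F)(F)[C:10]#[CH:1]`

On one side stands `C/[N+:2]([CH2-:4])=[CH:6]/[C:3](C)=[O:7]`, the same molecule in all six members. Its nitrogen N2 carries a methyl group and two carbons, the bare methylene carbon C4 and the carbon C6. C6 holds one hydrogen and an acetyl group, joined through C3. One reacting end therefore has nothing on it but hydrogens, and the other has a carbonyl group right next to it. On the other side stands a terminal alkyne. Its carbon C1 carries a hydrogen, and its carbon C10 carries the group that varies. The trifluoromethyl member shows the whole change as drawn: `C/[N+:2]([CH2-:4])=[CH:6]/[C:3](C)=[O:7].FC(F)(F)[C:10]#[CH:1]>>C[N:2]1[CH2:4][C:10](C(F)(F)F)=[CH:1][C@@H:6]1[C:3](C)=[O:7]`.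

Which bonds have to change? Two bonds form in every member, C6-C1 and C4-C10, and a ring closes through N2. The product `C[C:3](=[O:7])[C@H:6]1[CH:1]=[C:10](C(F)(F)F)[CH2:4][N:2]1C` holds a five-membered ring with one nitrogen in it. C1 and C10 stay joined, now by a double bond as drawn, N2-C6 drops from a double to a single bond, and the acetyl group stays on C6.

What differs from member to member? Only the group on C10, the carbon that C4 must bond to. Four members attach that carbon to another carbon. In the trifluoromethyl member, `[CH:1]#[C:10]C(F)(F)F`, it is a carbon bearing three fluorines. In the 2-pyridyl member, `[CH:1]#[C:10]c1ccccn1`, and the 3-pyridyl member, `[CH:1]#[C:10]c1cccnc1`, it is a ring carbon. The ring nitrogen stands directly beside that carbon in the 2-pyridyl ring and is separated from it by one carbon in the 3-pyridyl ring. In the hydroxymethyl member, `[CH:1]#[C:10]CO`, it is a methylene carbon bearing a hydroxyl group. The other two members put a heteroatom on C10: sulfur with a methyl group in the methylthio member, `C#CSC`, and oxygen with a methyl group in the methoxy member, `C#COC`. The partner with the nitrogen stays the same throughout.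

What should such groups do to the barrier? The forecaster reasoned that the partner with the nitrogen would stay the electron-rich one and that C4 would be its nucleophilic end. The barrier should fall when the group on C10 pulls electron density out of the triple bond, and it should rise when the group pushes density in. The forecaster judged that the trifluoromethyl group would be the strongest acceptor, so this member should have the lowest barrier. The two pyridyl rings were expected to lower the empty orbital of the alkyne and to come next, the 2-pyridyl member ahead of the 3-pyridyl member. The forecaster thought that the nitrogen beside the point of attachment would withdraw more strongly. The hydroxymethyl group should be nearly neutral and should stand in the middle. The forecaster argued that the methylthio group would deactivate only mildly and would come after it. The methoxy group should be the strongest donor, and that member should have the highest barrier.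

How high are the barriers? The setting, unless another is named: electronic energy, ωB97M-V/def2-TZVP//B3LYP-D3(BJ)/def2-SVP, the gas phase; a barrier is measured from the separated molecules. The blind forecast that the barriers would rise in the order the trifluoromethyl member, the 2-pyridyl member, the 3-pyridyl member, the hydroxymethyl member, the methylthio member and the methoxy member does not hold: in rising order of the barrier in electronic energy above the separated molecules at ωB97M-V/def2-TZVP//B3LYP-D3(BJ)/def2-SVP in the gas phase: the trifluoromethyl member, 0.1 kcal/mol; the methylthio member, 3.1 kcal/mol, and the 2-pyridyl member, 3.3 kcal/mol, about the same; the hydroxymethyl member, 4.7 kcal/mol, and the 3-pyridyl member, 5.7 kcal/mol, and the methoxy member, 5.7 kcal/mol, about the same. The six members span a range of 5.6 kcal/mol between the lowest and the highest value of the barrier in electronic energy above the separated molecules at ωB97M-V/def2-TZVP//B3LYP-D3(BJ)/def2-SVP in the gas phase in the series. A second set of energies gives a range of 5.8 kcal/mol between the lowest and the highest value of the barrier in electronic energy above the separated molecules at B3LYP-D3(BJ)/def2-SVP in the gas phase in the series. That second set contains a barrier of -3.1 kcal/mol in electronic energy above the separated molecules at B3LYP-D3(BJ)/def2-SVP in the gas phase for the trifluoromethyl member.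

What about the reaction as a whole, from the separate molecules to the separate product? The calculation gives a reaction energy of -82.5 kcal/mol in electronic energy between the separate, relaxed molecules of the two sides at ωB97M-V/def2-TZVP//B3LYP-D3(BJ)/def2-SVP in the gas phase for the methoxy member. Beside it stands a reaction energy of -78.8 kcal/mol in electronic energy between the separate, relaxed molecules of the two sides at ωB97M-V/def2-TZVP//B3LYP-D3(BJ)/def2-SVP in the gas phase for the trifluoromethyl member. A third value is a reaction energy of -71.7 kcal/mol in electronic energy between the separate, relaxed molecules of the two sides at ωB97M-V/def2-TZVP//B3LYP-D3(BJ)/def2-SVP in the gas phase for the 3-pyridyl member. Does the reaction energy go along with the barrier here?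

Among the six members, in eight of the eleven pairs that differ in both, the lower barrier in electronic energy above the separated molecules at ωB97M-V/def2-TZVP//B3LYP-D3(BJ)/def2-SVP in the gas phase goes with the lower reaction energy between the separate, relaxed molecules of the two sides, in the other three with the higher: the two do not go one way together.

The next question concerns the saddle point itself. Charges are IAO charges and bond orders are Wiberg bond orders in the IAO basis, at B3LYP-D3(BJ)/def2-SVP. The transition state is early in all six members. How long is C6-C1 there in each member? In rising order of the length of C6-C1 at the transition state: the 3-pyridyl member, 2.33 Å; the 2-pyridyl member, 2.41 Å, and the methylthio member, 2.43 Å, about the same; the hydroxymethyl member, 2.48 Å; the trifluoromethyl member, 2.53 Å; the methoxy member, 2.66 Å. Does that distance go along with the barrier?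

Among the six members, in six of the eleven pairs that differ in both, the lower barrier in electronic energy above the separated molecules at ωB97M-V/def2-TZVP//B3LYP-D3(BJ)/def2-SVP in the gas phase goes with the longer C6-C1 distance at the transition state, in the other five with the shorter: the two do not go one way together.

The partner bond C4-C10 comes next, set beside C6-C1 within each member. C6-C1 at the transition state of the methoxy member, 2.66 Å, is longer than C4-C10, 2.26 Å. C6-C1 at the transition state of the 3-pyridyl member, 2.33 Å, is shorter than C4-C10, 2.38 Å. C6-C1 at the transition state of the methylthio member, 2.43 Å, and C4-C10, 2.40 Å, are about the same, and C4-C10 and C6-C1 are about equally far along at the transition state of the methylthio member. C6-C1 at the transition state of the trifluoromethyl member, 2.53 Å, is longer than C4-C10, 2.38 Å, and at the transition state of the trifluoromethyl member, C4-C10 and C6-C1 are about equally far along.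

The remaining quantities are charges on the two alkyne carbons. For the end of the triple bond that carries the hydrogen, the calculation places -0.17 e on C1 at the transition state of the trifluoromethyl member, beside -0.35 e on C1 at the transition state of the methoxy member. How do the members compare at C10, the carbon that bears the varied group? In rising order of the charge on C10 at the transition state: the methylthio member, -0.24 e; the trifluoromethyl member, -0.13 e; the 2-pyridyl member, -0.08 e, and the hydroxymethyl member, -0.08 e, and the 3-pyridyl member, -0.07 e, about the same; the methoxy member, 0.12 e. Does the barrier go along with the charge on C10?

Among the six members, in eight of the nine pairs that differ in both, the lower barrier in electronic energy above the separated molecules at ωB97M-V/def2-TZVP//B3LYP-D3(BJ)/def2-SVP in the gas phase goes with the more negative charge on C10 at the transition state, in the other one with the more positive; in two further pairs the barrier differs though that charge does not.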